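What could the forecaster see? The structures and the bonds that change. What could it not see? Any number of the calculation. I begin from that same place, with the step as drawn: `n1c2c(nc(c1N(c1c(C)cc(cc1C)C)[C:2]([O:1][C:7](C)([CH3:3])C)=[O:9])O)non2>>Cc1c(N(c2c(nc3nonc3n2)O)[C:2]([OH:9])=[O:1])c(cc(c1)C)C.[CH2:3]=[C:7](C)C`

In kind, the step is a loss of isobutene from a tert-butyl carbamate.

I read the left side. C2 is the carbonyl carbon of the carbamate. O9 is its double-bonded oxygen. O1 is its single-bonded oxygen, and O1 carries C7, the central carbon of the tert-butyl group. C3 is one methyl carbon on C7, and H3 is one of the hydrogens on C3. The nitrogen on C2 bears a trimethylphenyl ring and a fused bicyclic ring with a hydroxyl group.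

I read the right side. The former H3 now sits on O9. O1 and C7 are no longer bonded. Isobutene has left, with a double bond between C7 and C3. So O9-H3 forms, while O1-C7 and C3-H3 break. C2-O1 becomes a double bond, and C2-O9 falls to a single bond.

Now the forecaster's reasoning, as I retell it. The forecaster reasoned that O1-C7 would stretch well ahead of the proton transfer. The forecaster pictured a tight ion pair at the saddle point. That picture had a tert-butyl cation-like fragment sitting on a carbamate-like anion. The forecaster expected O1-C7 to be very long there. The forecaster expected H3 to sit about equally between C3 and O9.

For the barrier, the forecaster argued from simple tert-butyl esters. The forecaster reasoned that the fused ring should pull the nitrogen lone pair away from C2. The forecaster thought that this better leaving group should reduce the barrier. A slight gain in entropy should trim the free energy barrier further.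

I leave the forecast there and turn to the calculation.

OrbMol v2 (a neural network potential) provided both geometries and energies. The potential was trained to match ωB97M-V with def2-TZVPD. A small network taught on like steps at the potential's target DFT level adjusted the electronic energies and left the geometries unchanged.

Numbers mean gas-phase free energy (low modes after Grimme, 1 atm and 298 K), counted from the reactant-side minimum.

How high is the climb? The computation shows an activation barrier of 34.8 kcal/mol. The barrier rests on a single initial conformer.

The blind forecast of 33.0 kcal/mol for the barrier proved 1.8 kcal/mol too low.

For the whole step I note a reaction energy of 8.1 kcal/mol from start to end of the path, the products staying together as one complex.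

Now I look at the transition state itself. GFN2-xTB yielded the Wiberg bond orders.

Around the carbamate carbon I find C2-O9 with a bond order of 1.41 at the saddle and C2-O1 with a bond order of 1.48. In the departing fragment I find C7-C3 with a bond order of 1.36.

The three drawn bonds come now, and the saddle point shows O1-C7 with a bond order of 0.18, C3-H3 with a bond order of 0.55 and O9-H3 with a bond order of 0.26.

Now the distances. For the methyl hydrogen I write down C3-H3 measuring 1.09 Å at the path's reactant end and C3-H3 measuring 1.24 Å in the transition state.

For the bond to the tert-butyl carbon I write down O1-C7 measuring 1.47 Å at the reactant end and O1-C7 measuring 2.22 Å at the saddle.

The guess of 2.35 Å for O1-C7 came out 0.13 Å too long.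

One distance remains, the new bond to the carbonyl oxygen. The product has O9-H3 at 0.98 Å at the product end. The saddle point has O9-H3 of length 1.43 Å at the saddle point.

The forecast of 1.35 Å for O9-H3 ended up 0.08 Å too short. The correction enters the electronic energy only, and the thermal terms are the potential's own.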